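Which bonds have to be made and which broken, atom by atom, in `CC(=O)[C:9]#[N+:8][O-:4].COC(=O)C[C:5]#[C:1]C>>COC(=O)C[c:5]1[c:9](C(C)=O)[n:8][o:4][c:1]1C`?

As drawn, from left to right, this step is a 1,3-dipolar cycloaddition of a nitrile oxide to an alkyne.

Two bonds form: C9-C5 and O4-C1. Both join an atom of one reactant to an atom of the other. As drawn, no bond breaks outright on the way to the product.

What are the two molecules on the left? One is the nitrile oxide, a chain of C9, N8 and O4. C9 is triple-bonded to N8, which carries a formal positive charge, and O4 is bonded to N8 alone and carries a formal negative charge. The other is an alkyne, with its triple bond between C5 and C1.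

What stands at the reacting atoms? C9 carries an acetyl group. C5 carries a methylene group, whose other carbon-carbon bond goes to the carbonyl carbon of a methyl ester. C1 carries a methyl group. N8 and O4 carry no substituent.

What is the molecule on the right? It is a single neutral molecule built on a five-membered ring, which runs from O4 through C1, C5, C9 and N8 and back to O4. C5-C1 and C9-N8, triple bonds on the left, are ring bonds here, and N8-O4 is a ring bond too.

Both levels are run on one set of geometries, from B3LYP-D3(BJ)/def2-SVP; the energies are electronic, in the gas phase; reaction energies are differences between the separate, relaxed molecules of the two sides.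

This step's reaction energy reads -86.2 kcal/mol at M06-2X/def2-TZVP and -91.1 kcal/mol at ωB97M-V/def2-TZVP: the reaction energy shifts by -4.9 kcal/mol.

Within the class, over 231 counted steps, the same change of level shifts the reaction energy by -4.8 kcal/mol in the median, by -5.4 kcal/mol to -3.9 kcal/mol in eight of ten; this step, one of those counted, lies inside that span.

For a further step in this class, take 4.8 kcal/mol off the value at M06-2X/def2-TZVP, and the result estimates that step's reaction energy at ωB97M-V/def2-TZVP, with a margin of 0.9 kcal/mol (how far that span reaches from its median); such a margin covers the move from one level to the other and says nothing of the error left at the second.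

This step by the rule: -86.2 kcal/mol less 4.8 kcal/mol comes to -91.0 kcal/mol; the value computed at ωB97M-V/def2-TZVP is -91.1 kcal/mol, 0.1 kcal/mol away, inside the margin.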